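What can be read off the drawing alone? The reactant is `NC(N)=NOC(=O)O`, with labels `N[C:3](N)=[N:8]O[C:9](=O)[OH:7]`. C3 carries two amino groups and a double bond to N8. N8 is joined through an unlabelled oxygen to C9, and C9 carries a carbonyl oxygen and the hydroxyl oxygen O7. The product is `N[C:3](N)([OH:7])[N:8]1O[C:9]1=O`. In it C3 keeps both amino groups and now bears the hydroxyl group, while N8, the bridging oxygen and C9 make up a ring of three atoms as drawn, with the carbonyl oxygen still on C9.

Which bonds have to change for that? C9-N8 forms. C3-O7 forms. C9-O7 breaks. C3-N8 drops to a single bond. At the transition state the reacting atoms C3, N8, C9 and O7 form a ring of four atoms.

What would somebody say who has only these drawings? The forecaster reasoned that the lone pair on N8 would attack C9 and set the whole change going. It reasoned that O7 would be pushed off C9 only once C9 had taken on its new bond to nitrogen. The forecaster pictured O7 being caught by C3 as the closing event. From this sequence it expected a path through one transition state in two recognisable stages, an addition and then a displacement with capture. The forecaster thought the small carbonyl-bearing ring and the lost conjugation of the unit around C3 would make the product costly. It therefore expected a late transition state, and it guessed a barrier to go with that.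

Before any of this can be tested, two conventions have to be known. On energies: energies are given in electronic energy at B3LYP-D3(BJ)/def2-SVP in the gas phase, unless something else is named, and a barrier is counted from the minimum at the reactant end of the path. On the bonds: by bond order is meant the Wiberg bond order in the IAO basis, by charge the IAO charge.

Where is the top of the path, and how do the three bonds around C9 and O7 stand there? The calculation finds that at 67% of the stretch of the path in which the bonds change the electronic energy at B3LYP-D3(BJ)/def2-SVP in the gas phase is 69.4 kcal/mol above the minimum at the reactant end of the path, with C9-N8 at 1.48 Å (bond order 0.77), C3-O7 at 1.86 Å (0.41), C9-O7 at 1.82 Å (0.41). The blind forecast that the transition state would be late holds: judged by how far the bond changes have come, the transition state is late.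

What is left to do beyond the top? The thing to look at next is O7, between the carbon it leaves and the carbon it joins. Close to the product end, at 98% of the stretch of the path in which the bonds change the electronic energy at B3LYP-D3(BJ)/def2-SVP in the gas phase is 50.9 kcal/mol above the minimum at the reactant end of the path, with C9-N8 at 1.41 Å (bond order 0.92), C3-O7 at 1.46 Å (0.88), C9-O7 at 2.29 Å (0.04).

Now the sequence of the bonds at C9. The blind forecast that C9-N8 would change before C9-O7 along the path holds: along the path C9-O7 lags behind C9-N8. Where does the new bond from O7 to C3 stand against the bond to nitrogen? In the computed path, along the path C9-N8 changes before C3-O7.

Does that sequence split the path into separate parts? The blind forecast that the path would run in two stages does not hold: along the path the bonds change in one stage.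

How high is the climb? The top of the path corresponds to a barrier of 69.4 kcal/mol in electronic energy above the minimum at the reactant end of the path at B3LYP-D3(BJ)/def2-SVP in the gas phase. Single-point energies on the same geometries yield a barrier of 68.5 kcal/mol in electronic energy above the minimum at the reactant end of the path at ωB97M-V/def2-TZVP//B3LYP-D3(BJ)/def2-SVP in the gas phase. As for the height, the blind forecast of 52.0 kcal/mol for the barrier in electronic energy above the minimum at the reactant end of the path at B3LYP-D3(BJ)/def2-SVP in the gas phase came out 17.4 kcal/mol too low.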